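What barrier and what reaction energy does each level of theory give for the step `Cl[C:9]([CH:2]=[CH2:4])=[CH2:6].Clc1ccccc1[CH:1]=[O:5]>>Clc1ccccc1[C@@H:1]1[CH2:4][CH:2]=[C:9](Cl)[CH2:6][O:5]1` on the structures from a single optimisation, and how far does each barrier lie from the value at the level of that optimisation?

At the saddle point the bonds change in a ring of six reacting atoms, C1, O5, C6, C9, C2 and C4, and the shape of this transition state is exo. The two sides can be read from the drawing. In `[CH2:4]=[CH:2][C:9](=[CH2:6])Cl`, C9 carries a chlorine and is double-bonded to the methylene end C6, while C2 is double-bonded to the methylene end C4. In `[O:5]=[CH:1]c1ccccc1Cl`, the aldehyde carbon C1 stands on a benzene ring that bears a chlorine, and C1 is double-bonded to O5. C4-C1 is a new bond and C6-O5 is a new bond. C4-C2 drops to a single bond, C9-C6 drops to a single bond, C1-O5 drops to a single bond, and C2-C9 rises to a double bond. In `Cl[C:9]1=[CH:2][CH2:4][C@@H:1](c2ccccc2Cl)[O:5][CH2:6]1`, O5 links C1 and C6 in the closed ring. As drawn, from left to right, this step is a hetero-Diels-Alder reaction of a diene with a heterodienophile.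

The saddle point and the minima on both sides were optimised at B3LYP-D3(BJ)/def2-SVP in the gas phase, and every other level is a single point on those structures. How high is the barrier at the level of the optimisation? What do the other levels give for the barrier and the reaction energy, and what is each shift? Unless something else is named, an energy here is an electronic energy at B3LYP-D3(BJ)/def2-SVP in the gas phase and a barrier is counted from the separated molecules.

The calculation assigns the step a barrier of 21.3 kcal/mol above the separated molecules, in electronic energy at B3LYP-D3(BJ)/def2-SVP in the gas phase. The step ends with a -25.5 kcal/mol reaction energy between the separate, relaxed molecules of the two sides, in electronic energy at B3LYP-D3(BJ)/def2-SVP in the gas phase.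

The first single point changes the basis set. Here the step has a barrier of 20.0 kcal/mol above the separated molecules, in electronic energy at B3LYP-D3(BJ)/6-31G(d)//B3LYP-D3(BJ)/def2-SVP in the gas phase. It ends with a -25.5 kcal/mol reaction energy between the separate, relaxed molecules of the two sides, in electronic energy at B3LYP-D3(BJ)/6-31G(d)//B3LYP-D3(BJ)/def2-SVP in the gas phase. Going from B3LYP-D3(BJ)/def2-SVP to B3LYP-D3(BJ)/6-31G(d)//B3LYP-D3(BJ)/def2-SVP, in electronic energy in the gas phase, lowers the barrier, counted from the separated molecules, by 1.3 kcal/mol.

On that basis set, another functional comes in. The step now has a barrier of 22.8 kcal/mol above the separated molecules, in electronic energy at M06-2X/6-31G(d)//B3LYP-D3(BJ)/def2-SVP in the gas phase. It ends with a -32.3 kcal/mol reaction energy between the separate, relaxed molecules of the two sides, in electronic energy at M06-2X/6-31G(d)//B3LYP-D3(BJ)/def2-SVP in the gas phase. Going from B3LYP-D3(BJ)/def2-SVP to M06-2X/6-31G(d)//B3LYP-D3(BJ)/def2-SVP, in electronic energy in the gas phase, raises the barrier, counted from the separated molecules, by 1.5 kcal/mol.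

Then come a further functional and a further basis set. The step has a barrier of 21.3 kcal/mol above the separated molecules, in electronic energy at PBE0-D3(BJ)/def2-TZVP//B3LYP-D3(BJ)/def2-SVP in the gas phase. It ends with a -29.7 kcal/mol reaction energy between the separate, relaxed molecules of the two sides, in electronic energy at PBE0-D3(BJ)/def2-TZVP//B3LYP-D3(BJ)/def2-SVP in the gas phase. Going from B3LYP-D3(BJ)/def2-SVP to PBE0-D3(BJ)/def2-TZVP//B3LYP-D3(BJ)/def2-SVP, in electronic energy in the gas phase, moves the barrier, counted from the separated molecules, by 0.0 kcal/mol: the two values count as about the same.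

The last functional appears with two basis sets. With the first of the pair, the step has a barrier of 26.7 kcal/mol above the separated molecules, in electronic energy at ωB97X-D/6-311+G(d,p)//B3LYP-D3(BJ)/def2-SVP in the gas phase. It ends with a -26.6 kcal/mol reaction energy between the separate, relaxed molecules of the two sides, in electronic energy at ωB97X-D/6-311+G(d,p)//B3LYP-D3(BJ)/def2-SVP in the gas phase. Going from B3LYP-D3(BJ)/def2-SVP to ωB97X-D/6-311+G(d,p)//B3LYP-D3(BJ)/def2-SVP, in electronic energy in the gas phase, raises the barrier, counted from the separated molecules, by 5.4 kcal/mol.

The second of the pair comes next. The step has a barrier of 28.1 kcal/mol above the separated molecules, in electronic energy at ωB97X-D/def2-TZVP//B3LYP-D3(BJ)/def2-SVP in the gas phase. It ends with a -25.7 kcal/mol reaction energy between the separate, relaxed molecules of the two sides, in electronic energy at ωB97X-D/def2-TZVP//B3LYP-D3(BJ)/def2-SVP in the gas phase. Going from B3LYP-D3(BJ)/def2-SVP to ωB97X-D/def2-TZVP//B3LYP-D3(BJ)/def2-SVP, in electronic energy in the gas phase, raises the barrier, counted from the separated molecules, by 6.8 kcal/mol.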